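The bonds to make and break in `N[O:4][C:8](N)=O.C[CH:5]=[CH2:3]>>C[CH:5]([O:4]N)[CH2:3][C:8](N)=O`: C3-C8 and C5-O4 to make, C8-O4 to break. The bonds that change in this step: a carbon-carbon bond forms, a carbon-oxygen bond forms, a carbon-oxygen bond breaks and a carbon-carbon double bond becomes a single bond; the members of its class, steps that start from two molecules, drawn from a public data set and recomputed here, share this pattern. In the steps of one class the same bonds change and the same ones share an atom; the members have at most 10 non-hydrogen atoms.

The carbonyl compound `N[O:4][C:8](N)=O` has C8 at its centre. C8 carries a doubly bonded oxygen, an amino group and O4, and O4 has two neighbours, C8 and the nitrogen of a second amino group. Neither C8 nor O4 bears a hydrogen. The alkene `[CH2:3]=[CH:5]C` is propene, with its double bond between C3 and C5. C3 is the terminal methylene end, with two hydrogens, and C5 carries the methyl group and one hydrogen. Four atoms react, two from each molecule. C8-O4 breaks, C3-C8 forms at the methylene end, C5-O4 forms at the carbon with the methyl group, and C5-C3 drops to a single bond. At the saddle point these reacting atoms form a ring of four atoms. In the product `C[CH:5]([CH2:3][C:8](N)=O)[O:4]N`, C8 is an amide carbon attached to C3, and C3 is a methylene group between C8 and C5. C5 bears O4 with its amino group, beside the methyl group and one hydrogen.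

On geometries from B3LYP-D3(BJ)/def2-SVP throughout: electronic energies in the gas phase, with barriers from the separated molecules. At M06-2X/def2-TZVP this step's barrier is 59.6 kcal/mol, at ωB97M-V/def2-TZVP 57.2 kcal/mol: a move by -2.4 kcal/mol. In its class, 179 steps computed alike, the same change comes to -2.8 kcal/mol in the median and to between -4.1 kcal/mol and -1.7 kcal/mol in eight of ten: this step lies inside that span. For a next step of this class computed alike, add the class's median to its barrier at M06-2X/def2-TZVP and allow 1.3 kcal/mol either way for the barrier at ωB97M-V/def2-TZVP: the sum lay that near in eight of ten or more of the steps counted. On this step itself the barrier at M06-2X/def2-TZVP lies 2.4 kcal/mol from the one at ωB97M-V/def2-TZVP; the median added brings it to 56.8 kcal/mol, 0.4 kcal/mol away: within the allowance. This step belongs to the 179 steps counted.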